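The forecaster could see the structures, the bonds that change, the level, the medium and what was asked, and it could see no number of the calculation. The reaction as drawn is `CN=[C:2]=[N:7]COC.C[C:5](=[O:9])[OH:4]>>C/N=[C:2](/[NH:7]COC)[O:9][C:5](C)=[O:4]`. As drawn, from left to right, this step is an addition of a carboxylic acid to a carbodiimide over a ring of six, giving the O-acylisourea. Partner A is `CN=[C:2]=[N:7]COC`, which bears C2 and N7, and partner B is `C[C:5](=[O:9])[OH:4]`, which bears O4, C5, H4 and O9.

What can be read from the drawing alone? In partner A, C2 is doubly bonded to N7 and to the nitrogen bearing the methyl group, and N7 bears the methoxymethyl group. In partner B, C5 bears a methyl group, a double bond to O9 and a single bond to O4, and O4 bears H4. As drawn, N7-H4 and C2-O9 form and O4-H4 breaks. In the same step C5-O4 rises to a double bond, while O9-C5 and N7-C2 each drop to a single bond.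

What could such a view say about the height of the climb and the look of the transition state? The forecaster reasoned that O9 would attack C2 while H4 moved from O4 to N7 in one closed relay. The forecaster judged that C2 would be the electrophile, carrying two nitrogens. The forecaster thought that the groups on the nitrogens would neither block the attack nor strongly deactivate C2. It concluded that the barrier above the complex should be of the sort usual for a concerted relay addition. The forecaster reasoned that the acid would already be held at N7 in the complex, so the proton should run ahead of the heavy-atom bond. It expected H4 to stand roughly midway between O4 and N7, and it expected C2-O9 to be still rather long. The forecaster concluded that the transition state would be central.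

Each of these claims now needs its own test. Any height has to be defined ahead of the weighing: what follows is free energy (harmonic, 1 atm) at ωB97M-V/def2-TZVP on geometries from B3LYP-D3(BJ)/def2-SVP in the gas phase wherever nothing else is named, with each barrier counted from the complex of the two partners. How high is the climb, then? The calculation gives a 16.2 kcal/mol barrier in free energy (harmonic, 1 atm) above the complex of the two partners at ωB97M-V/def2-TZVP//B3LYP-D3(BJ)/def2-SVP in the gas phase. The blind forecast of 20.0 kcal/mol for the barrier in free energy (harmonic, 1 atm) above the complex of the two partners at ωB97M-V/def2-TZVP//B3LYP-D3(BJ)/def2-SVP in the gas phase came out 3.8 kcal/mol too high. And what does the whole step yield? Next comes a reaction energy in free energy (harmonic, 1 atm) between the minima at the two ends of the path at ωB97M-V/def2-TZVP//B3LYP-D3(BJ)/def2-SVP in the gas phase that comes to -3.9 kcal/mol.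

Where, then, are the atoms at the top of the climb? The proton has to be located from both sides. On the acid side the path opens with an O4-H4 distance of 1.00 Å at the reactant end of the path, and the transition state has an O4-H4 distance of 1.35 Å at the transition state. On the nitrogen side the product holds an N7-H4 distance of 1.02 Å at the product end of the path, and the transition state has an N7-H4 distance of 1.16 Å at the transition state. The forecast of 1.28 Å for N7-H4 came out 0.12 Å too long.

The carbon-oxygen contact needs the same two readings. The product holds a C2-O9 distance of 1.42 Å at the product end of the path, and the optimised transition state has a C2-O9 distance of 2.11 Å at the transition state. The forecast of 1.85 Å for C2-O9 came out 0.26 Å too short.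

Is this structure a genuine saddle point, and what moves in it? The calculation finds a single imaginary frequency of 478i cm-1. Of the stretching of the three forming and breaking bonds in the imaginary mode, O4-H4 makes up 56%. Of the stretching of the three forming and breaking bonds in the imaginary mode, C2-O9 makes up 14%.

Distances describe atoms, and a second measure is needed for the bonds and the electrons: by bond order is meant the Wiberg bond order in the IAO basis, by charge the IAO charge, at B3LYP-D3(BJ)/def2-SVP. Does charge pass between the two molecules? At the top of the climb, partner A has given up 0.23 e of charge at the transition state, and partner B has taken up 0.23 e of charge at the transition state. Which pair of frontier orbitals lies closer? The gap from the HOMO of partner A to the LUMO of partner B at B3LYP-D3(BJ)/def2-SVP, 7.0 eV, is smaller than the gap from the HOMO of partner B to the LUMO of partner A at B3LYP-D3(BJ)/def2-SVP, 8.2 eV.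

In what sequence do the bonds change? Along the path the bonds change in one stage. Along the path O4-H4 and N7-H4 change together, and along the path C2-O9 lags behind N7-H4.

One question remains: how much of each bond is present at the top? The structure there has a bond order of 0.56 for N7-H4 at the transition state, a bond order of 0.22 for C2-O9 and a bond order of 0.31 for O4-H4. Set against the two ends of the path, N7-H4 has covered 60% of the way to its product bond order, and C2-O9 has covered 24% of the way to its product bond order. O4-H4 has covered 61% of the way to its product bond order. On average the three forming and breaking bonds stand at 49% of their change in bond order. The blind forecast that the transition state would be central holds: the saddle point is central.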